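Let us look at what sits on the reacting atoms in `C/[N+:9]([CH2-:2])=[CH:5]/C#N.C/[CH:7]=[N:1]/C>>C[N:9]1[CH2:2][N:1](C)[C@H:7](C)[C@@H:5]1C#N`. On the left, C5 carries the cyano group and one hydrogen, and it is double-bonded to N9. N9 bears a methyl group and the positive charge, and next to it stands C2, a methylene end with the negative charge. In the partner, C7 carries a methyl group and is double-bonded to N1, which carries a methyl group as well. Now we trace the drawing across the arrow. C5-C7 forms, C2-N1 forms, and C7-N1 and C5-N9 each drop to a single bond. The product holds a ring of five atoms, N9, C2, N1, C7 and C5, with the cyano group on C5 and the methyl group on C7. As drawn, from left to right, this step is a 1,3-dipolar cycloaddition of an azomethine ylide to an imine.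

We have one set of structures to work with. The saddle point, which has the exo shape, and the minima on both sides were optimised at B3LYP-D3(BJ)/def2-SVP; every other level we take up is a single point on those geometries. Two questions go on the board. How high is the barrier at the level of the geometry, and how far does the number differ at each other level? And what does the reaction energy come to at each of them?

Unless the sentence names something else, read every energy as electronic energy at B3LYP-D3(BJ)/def2-SVP in the gas phase and every barrier as measured from the separated molecules. The calculation gives this step a 2.1 kcal/mol barrier above the separated molecules, in electronic energy at B3LYP-D3(BJ)/def2-SVP in the gas phase. Beside it we write a -44.3 kcal/mol reaction energy between the separate, relaxed molecules of the two sides, in electronic energy at B3LYP-D3(BJ)/def2-SVP in the gas phase.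

We go through the other levels one name at a time, and the first keeps the basis set of the geometry's level. What do we write down for it? The step has an 11.7 kcal/mol barrier above the separated molecules, in electronic energy at B3LYP/def2-SVP//B3LYP-D3(BJ)/def2-SVP in the gas phase. In electronic energy in the gas phase, the change from B3LYP-D3(BJ)/def2-SVP to B3LYP/def2-SVP//B3LYP-D3(BJ)/def2-SVP raises the barrier, counted from the separated molecules, by 9.6 kcal/mol. Beside it goes a -36.5 kcal/mol reaction energy between the separate, relaxed molecules of the two sides, in electronic energy at B3LYP/def2-SVP//B3LYP-D3(BJ)/def2-SVP in the gas phase.

Next on the board we write down a 2.9 kcal/mol barrier above the separated molecules, in electronic energy at M06-2X/6-311+G(d,p)//B3LYP-D3(BJ)/def2-SVP in the gas phase. In electronic energy in the gas phase, the change from B3LYP-D3(BJ)/def2-SVP to M06-2X/6-311+G(d,p)//B3LYP-D3(BJ)/def2-SVP moves the barrier, counted from the separated molecules, by 0.8 kcal/mol: the two values count as about the same. Its partner on the board is a -49.0 kcal/mol reaction energy between the separate, relaxed molecules of the two sides, in electronic energy at M06-2X/6-311+G(d,p)//B3LYP-D3(BJ)/def2-SVP in the gas phase.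

Then we turn to another name. This step now carries a 5.0 kcal/mol barrier above the separated molecules, in electronic energy at ωB97M-V/def2-TZVP//B3LYP-D3(BJ)/def2-SVP in the gas phase. In electronic energy in the gas phase, the change from B3LYP-D3(BJ)/def2-SVP to ωB97M-V/def2-TZVP//B3LYP-D3(BJ)/def2-SVP raises the barrier, counted from the separated molecules, by 2.9 kcal/mol. Alongside stands a -50.1 kcal/mol reaction energy between the separate, relaxed molecules of the two sides, in electronic energy at ωB97M-V/def2-TZVP//B3LYP-D3(BJ)/def2-SVP in the gas phase.

One name remains. In electronic energy in the gas phase, the change from B3LYP-D3(BJ)/def2-SVP to B3LYP-D3(BJ)/6-31G(d)//B3LYP-D3(BJ)/def2-SVP moves the barrier, counted from the separated molecules, by 0.6 kcal/mol: the two values count as about the same. For the two ends of the step we write a -44.9 kcal/mol reaction energy between the separate, relaxed molecules of the two sides, in electronic energy at B3LYP-D3(BJ)/6-31G(d)//B3LYP-D3(BJ)/def2-SVP in the gas phase. Two barrier entries belong to this name: a 1.5 kcal/mol barrier above the separated molecules, in electronic energy at B3LYP-D3(BJ)/6-31G(d)//B3LYP-D3(BJ)/def2-SVP in the gas phase, and an 8.8 kcal/mol barrier above the complex of the two partners, in electronic energy at B3LYP-D3(BJ)/6-31G(d)//B3LYP-D3(BJ)/def2-SVP in the gas phase. One caution: in a basis of this size each partner borrows the other's basis functions once the two are close, which lowers the complex and the transition state by a few kcal/mol against the separated molecules (basis-set superposition).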